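`C[N:2]1[C:8](=[O:5])[C:3](=[O:6])[C:7](C(F)(F)F)=[C:4]1C(F)(F)F`

Start with the ring as drawn and with the groups on it. The ring has five members. N2 carries a methyl group. C4 and C7 are joined by a double bond, and each carries a trifluoromethyl group. C8 and C3 are neighbouring carbonyl carbons, with O5 on C8 and O6 on C3, and C8 is also bonded to N2.

Now the step as drawn: `C[N:2]1[C:8](=[O:5])[C:3](=[O:6])[C:7](C(F)(F)F)=[C:4]1C(F)(F)F>>C/[N:2]=[C:4](\C(F)(F)F)[C:7](C(F)(F)F)=[C:3]=[O:6].[C-:8]#[O+:5]`.

The step drawn here, read from left to right, is a loss of carbon monoxide from a pyrrole-2,3-dione to an imidoylketene.

Two bonds break, N2-C8 and C8-C3, so C8 leaves with O5 as carbon monoxide. No bond forms. On the right of the arrow, N2-C4 rises to a double bond, C3-C7 rises to a double bond, C8-O5 rises to a triple bond and C7-C4 drops to a single bond. You now have the two bonds to follow, both at C8.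

What would you expect from the structures alone? The forecaster reasoned that C8-C3 should be a weak link between two carbonyl carbons. It expected C8-C3 to stretch ahead of N2-C8, with the nitrogen lone pair still donating into C8 for a while. Carbon monoxide should then leave only as N2-C8 lengthened. That sequence would make a path in two stages. The forecaster judged that the transition state should lie near the middle of the path. It reasoned that breaking a carbon-carbon bond between two carbonyls should be costly with so little bond formation in return.

Now walk the path with the calculation, starting from the reactant end. Energies are given in electronic energy at B3LYP-D3(BJ)/def2-SVP in the gas phase and a barrier is counted from the minimum at the reactant end of the path, unless something else is named. The charges are IAO charges and the bond orders are of Wiberg's kind, in the IAO basis.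

Watch N2-C8 and C8-C3: at 26% of the stretch of the path in which the bonds change, the electronic energy at B3LYP-D3(BJ)/def2-SVP in the gas phase is 35.7 kcal/mol above the minimum at the reactant end of the path, with N2-C8 at 1.79 Å (bond order 0.63), C8-C3 at 1.84 Å (0.66).

Where does the transition state lie? The transition state comes at 55% of the stretch of the path in which the bonds change. The blind forecast that the transition state would be central does not hold: the two breaking bonds have made 73% of their change in bond order at the transition state, on average: by that measure (under 40% early, over 60% late) it is late; where it lies on the way, in per cent of the stretch, is another measure.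

How high is the climb? The calculation gives a 43.4 kcal/mol barrier above the minimum at the reactant end of the path, in electronic energy at ωB97M-V/def2-TZVP//B3LYP-D3(BJ)/def2-SVP in the gas phase. Beside it stands a 47.1 kcal/mol barrier above the minimum at the reactant end of the path, in electronic energy at B3LYP-D3(BJ)/def2-SVP in the gas phase. The blind forecast of 38.0 kcal/mol for the barrier in electronic energy above the minimum at the reactant end of the path at B3LYP-D3(BJ)/def2-SVP in the gas phase was 9.1 kcal/mol too low.

Which of N2-C8 and C8-C3 moves sooner? The blind forecast that C8-C3 would change before N2-C8 along the path stays open: the calculation does not settle it. On the shape of the path, the forecast that the path would run in two stages does not hold: the path runs in one stage.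

Look again at N2-C8 and C8-C3: at 97% of the stretch of the path in which the bonds change, the electronic energy at B3LYP-D3(BJ)/def2-SVP in the gas phase is 42.4 kcal/mol above the minimum at the reactant end of the path, with N2-C8 at 2.56 Å (bond order 0.08), C8-C3 at 2.73 Å (0.04).

The point at 97% of that stretch is not the path's end: its energy stands 6.3 kcal/mol above the minimum at the product end of the path. The step as a whole carries a reaction energy of 36.1 kcal/mol between the minima at the two ends of the path, in electronic energy at B3LYP-D3(BJ)/def2-SVP in the gas phase. On the same geometries the more reliable ωB97M-V/def2-TZVP gives this step a reaction energy of +26.1 kcal/mol.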